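`FC(F)(F)[C:10](/[CH:7]=[CH:5]\[CH:4]=[CH2:1])=[C:2]=[O:9]`

A: Start at C10: it carries the trifluoromethyl group, and next to it stands C2, which is bonded to O9 and C10 alone, so C10, C2 and O9 make up a ketene.

B: And the other substituent on C10?

A: A dienyl chain of four carbons, C7, C5, C4 and C1, with a methylene end at C1. The double bond C7-C5 is drawn cis, with C10 and C4 on the same side.

B: Show me the whole change.

A: As drawn, the step is `FC(F)(F)[C:10](/[CH:7]=[CH:5]\[CH:4]=[CH2:1])=[C:2]=[O:9]>>FC(F)(F)[C:10]1=[CH:7][CH:5]=[CH:4][CH2:1][C:2]1=[O:9]`.

B: What closes?

A: Count along the chain from the ketene: C2, C10, C7, C5, C4 and C1 are six carbons, so C2-C1 forms and closes a six-membered ring.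

B: Is that the one new bond? Does any hydrogen move?

A: Yes, C2-C1 is the one new bond, and nothing breaks. C1 carries two hydrogens on both sides of the arrow, and C4, C5 and C7 carry one each on both sides.

B: Then what becomes of the double bonds between carbons?

A: The reactant has three of them. C2-C10, C7-C5 and C4-C1 each drop to a single bond, while C10-C7 and C5-C4 each rise to a double bond.

B: And the trifluoromethyl group, does it take part?

A: It stays on C10 on both sides of the arrow, and C10 becomes a ring carbon between C2 and C7. C2 becomes a ring ketone carbon bearing O9, with the methylene carbon C1 on its other side.

B: How high is the barrier to this closure?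

A: Each number in a solvent rests on single points at the gas-phase geometries, in electronic energy at B3LYP-D3(BJ)/def2-SVP, and is set against the gas phase; the barrier is counted from the minimum at the reactant end of the path; up to 0.5 kcal/mol counts as about the same. For this ring closure the calculation finds a barrier of 6.7 kcal/mol in the gas phase.

B: With the conductor-like model, acetonitrile lowers the barrier by 1.2 kcal/mol; toluene lowers it by 0.6 kcal/mol.

A: With SMD, acetonitrile lowers the barrier by 1.5 kcal/mol; toluene lowers it by 0.9 kcal/mol.

B: Which of the two continuum models is used, the conductor-like one or SMD, moves the barrier by no more than 0.5 kcal/mol for either solvent.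

A: By charge is meant the IAO charge. The labelled atoms are the ketene carbons C2 and C10, the ketene oxygen O9 and the chain carbons C7, C5, C4 and C1, and at them C2-C1 forms, C10-C7 and C5-C4 rise to double bonds, and C2-C10, C7-C5 and C4-C1 drop to single bonds. At the transition state the labelled atoms bear about as much charge, signs aside, as at the reactant end of the path.

B: In every 100 steps computed alike whose labelled atoms bear about as much charge, signs aside, at the transition state, acetonitrile in the conductor-like model lowers the barrier in 51, raises it in 16 and leaves it about the same in 33: this step belongs to the 51 with the lower barrier; in SMD acetonitrile lowers this step's barrier.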